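Reading the drawing, `CC(=O)c1ccc([N:3]2[CH2:2][CH2:6][C:9]2=O)cc1>>CC(=O)c1ccc([N:3]=[C:9]=O)cc1.[CH2:2]=[CH2:6]`, I start with what sits on the reacting atoms. N3 carries a benzene ring, and that ring has an acetyl group at the position opposite N3. C9 is a carbonyl carbon, joined directly to N3, so the nitrogen is an amide nitrogen. C2 and C6 are plain methylene carbons, each with two hydrogens and no other group. As drawn, from left to right, this step is a [2+2] cycloreversion of a beta-lactam to an alkene and an isocyanate. The reactant `CC(=O)c1ccc([N:3]2[CH2:2][CH2:6][C:9]2=O)cc1` holds these four atoms in a four-membered ring, with C2 bonded to N3 and C6 bonded to C9. Two bonds break: C6-C9, between a methylene carbon and the carbonyl carbon, and C2-N3, between the other methylene carbon and the nitrogen. The ring opens into two separate molecules. C2-C6 rises to a double bond, and the two methylene carbons leave as ethene, `C=C`. N3-C9 rises to a double bond in the aryl isocyanate `CC(=O)c1ccc([N:3]=[C:9]=O)cc1`, where C9 now bears two double bonds, one to N3 and one to its oxygen. Barriers from the reactant at its lowest located minimum, in electronic energy, in the gas phase, on geometries optimised at B3LYP-D3(BJ)/def2-SVP. From B3LYP/def2-SVP to B3LYP-D3(BJ)/def2-SVP this step's barrier goes from 58.2 kcal/mol to 58.5 kcal/mol: by +0.3 kcal/mol. Of its class 43 steps are computed alike: for them that move has a median of 0.0 kcal/mol, and eight of ten lie between -0.4 kcal/mol and +0.3 kcal/mol: this step lies at the upper edge of that span. In the median the class hardly moves, by 0.0 kcal/mol: what matters is the allowance; for a next step computed alike expect the barrier at B3LYP-D3(BJ)/def2-SVP within 0.4 kcal/mol of its barrier at B3LYP/def2-SVP plus the class's median: the sum lay that near in eight of ten or more of the steps counted. 0.3 kcal/mol is this step's miss with nothing added, 0.3 kcal/mol its miss with the median added (58.2 kcal/mol gives 58.2 kcal/mol, against 58.5 kcal/mol at B3LYP-D3(BJ)/def2-SVP); the second is within the allowance. This step belongs to the 43 steps counted.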